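Let us begin with what the forecaster could see: the structures, the bonds that change, the level, the medium and the question being asked. It could see no number from the calculation, and neither can you yet. Here is the same drawing: `C[C@H]([C@H]([NH2+:7][C@:3](OC(C)(C)C)(Oc1ccccc1)[O-:5])c1nc2cc(ccc2[nH]1)C(C)C)O.[nH:1]1cccc[c:11]1=[O:4]>>c12c([nH]c([C@H]([C@H](O)C)[NH:7][C@@:3](OC(C)(C)C)([OH:5])Oc3ccccc3)n1)ccc(C(C)C)c2.[OH:4][c:11]1[n:1]cccc1`. What can you read off it? In the substrate, N7 carries H7 and a positive charge, while O5 carries a negative charge. Both atoms are bonded to C3, which also bears a phenoxy oxygen and a tert-butoxy oxygen. In the pyridone, H1 sits on N1, and O4 is bonded to C11. Two bonds form, O5-H1 and H7-O4, and two break, N7-H7 and N1-H1. The drawing shows a proton relay by way of 2-pyridone that turns a zwitterionic tetrahedral adduct into the neutral form.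

What would you guess from that drawing alone? The forecaster reasoned that separated charges were very unfavourable in the gas phase. It expected the alkoxide oxygen O5 to pull hard on H1. The forecaster judged the ammonium centre at N7 to be a good donor as well. From these points the forecaster inferred a firm figure for the barrier.

Then it pictured the transition state. The forecaster expected the transfer of H1 from N1 to O5 to run ahead of the other transfer, because the alkoxide should be the strongest driving partner. N1-H1 should be clearly stretched beyond a normal bond. That should leave the pyridone ring with added charge, and this charge should make O4 basic enough to pull H7 from N7. The forecaster expected H7-O4 to be fairly long because N7 should partly hold H7.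

Now for the calculation. Both geometries and energies rest on OrbMol v2 (a neural network potential). For the energies, counting starts at the reactant-side minimum, in gas-phase free energy (Grimme's treatment of low modes, 298 K, 1 atm); in that minimum the molecules lie together as one complex.

How high is the step, then? The calculation comes to a barrier of 2.1 kcal/mol. The blind forecast of 3.0 kcal/mol for the barrier came out 0.9 kcal/mol too high. Beside that barrier stands a -1.3 kcal/mol reaction energy between the two end minima, with the products together as one complex. The barrier starts from a single conformer and arrangement of the partners, and a lower one is not ruled out.

Now look at the geometry, and take the two hydrogens one at a time. What about H1? You find N1-H1 measuring 1.04 Å at the path's start, set beside an N1-H1 separation of 1.15 Å in the transition structure. The forecast of 1.30 Å for N1-H1 turned out 0.15 Å too long. Its new partner O5 shows O5-H1 of length 1.34 Å at the saddle point, and the optimised product has an O5-H1 distance of 1.00 Å at the path's end.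

How far has each bond changed? The Wiberg bond orders stem from GFN2-xTB. For H1 you read N1-H1 with a bond order of 0.59 in the transition state, along with O5-H1 with a bond order of 0.29. Two carbon-oxygen bonds enter the picture as well, with C3-O5 with a bond order of 1.19 and O4-C11 with a bond order of 1.31. The bonds to H7 carry N7-H7 with a bond order of 0.37 and H7-O4 with a bond order of 0.49.

And the lengths around H7? On the ammonium side you find N7-H7 of length 1.05 Å in the path's first minimum, set beside N7-H7 measuring 1.35 Å in the transition structure. N1-H1 at the saddle point, 1.15 Å, is shorter than N7-H7, 1.35 Å. O5-H1 at the transition state, 1.34 Å, is longer than H7-O4, 1.17 Å. So the guess that the transfer of H1 would run ahead did not hold: the transfer of H7 is further along. In the hydroxypyridine product the computation yields an H7-O4 separation of 0.99 Å at the path's end. Turn back to O4 at the saddle point, where you read H7-O4 measuring 1.17 Å in the transition state. The forecast of 1.40 Å for H7-O4 lay 0.23 Å too long. The potential aims to copy ωB97M-V with def2-TZVPD. To match DFT on similar steps, the energy of the saddle point was lowered by three tenths of a kcal/mol.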